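`O=C1CS[C@@H](c2ccc(F)cc2)N1c1cc[c:2]([I:4])cc1.[Cu:3]<-1(<-[n]2ccc(cc2-c2[n]1ccc(C(C)(C)C)c2)C(C)(C)C)[N:1]1C(=O)CCC1`

I begin at Cu3 and read the groups around it. `O=C1CS[C@@H](c2ccc(F)cc2)N1c1cc[c:2]([I:4])cc1.[Cu:3]<-1(<-[n]2ccc(cc2-c2[n]1ccc(C(C)(C)C)c2)C(C)(C)C)[N:1]1C(=O)CCC1>>[Cu:3]<-1([c:2]2ccc(N3C(CS[C@H]3c3ccc(cc3)F)=O)cc2)(<-[n]2ccc(cc2-c2cc(C(C)(C)C)cc[n]21)C(C)(C)C)([I:4])[N:1]1C(=O)CCC1`. At the start Cu3 holds di-tert-butylbipyridine and a deprotonated pyrrolidinone. N1 is the ring nitrogen of that pyrrolidinone, bonded to its carbonyl carbon, and the tert-butyl groups sit on the pyridine rings. The two drawn molecules lie together as a single complex at the start. The aryl halide is not yet bound to Cu3 at the start, and its approach is part of the climb. I4 sits on C2 of a benzene ring, and that ring carries the nitrogen of a thiazolidinone para to C2. The thiazolidinone holds a fluorophenyl group on the carbon between its sulfur and that nitrogen. By the drawing, Cu3-C2 and Cu3-I4 form while C2-I4 breaks. The change drawn is an oxidative addition of an aryl halide to a neutral copper complex. Cu3 keeps N1 and the pyridine nitrogens throughout the drawing. The origin of both geometries and energies is the neural network potential OrbMol v2. All three points were computed with paired spins, as a singlet.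

The forecaster saw the drawing, the kind of step, the method and a note on the starting form, but no number. The forecaster took Cu3 as an electron-rich centre, fed by the neutral bipyridine and the anionic nitrogen N1, and ready to donate into the antibonding orbital of C2-I4. It still looked for a substantial barrier, as a filled, contracted copper shell resists the trivalent state. The tert-butyl groups seemed remote, adding donation with little hindrance, and the twisted amide nitrogen on the aryl ring seemed neither to assist nor to hinder. It reasoned that the weak bond C2-I4 helped, yet contact between the partners stabilised the start, and nothing in the gas phase rewarded the developing polarity at the saddle point. The forecaster judged the crowded copper product clearly uphill, as the new bonds to the metal only partly repaid the lost bond and the promotion of copper. An uphill step resembles its product, the forecaster reasoned, and it pictured a late saddle point with Cu3-C2 already near a bonded length and C2-I4 well stretched.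

OrbMol v2 approximates ωB97M-V/def2-TZVPD, and a small network trained at that level on like steps corrected the electronic energies. Zero-point energy is left out of the electronic energies. Numbers mean gas-phase electronic energy, counted from the first minimum. I read a climb of 26.5 kcal/mol to the saddle point. The barrier counts from a single arrangement and conformer of the partners, and a lower one is not ruled out. For the barrier the guess came to 27.0 kcal/mol, 0.5 kcal/mol too high. The second minimum sits 22.9 kcal/mol above the first. The guess for end minus start, 15.0 kcal/mol, came out 7.9 kcal/mol too low. I note a return barrier of 3.6 kcal/mol.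

Now the bonds at the metal. Cu3-C2 is 2.05 Å at the transition state and 1.90 Å in the product form. For Cu3-C2 at the transition state the guess was 2.03 Å, 0.02 Å too short. In the reactant form C2-I4 is 2.09 Å, at the transition state 2.42 Å, in the product form 3.03 Å. The guess of 2.38 Å for C2-I4 at the saddle turned out 0.04 Å too short. At the saddle point Cu3-I4 is 2.53 Å, in the product form 2.49 Å. Cu3-N1 is 1.98 Å at the saddle and 1.90 Å in the product form. I check the angles at Cu3 last. At the transition state the angle C2-Cu3-I4 is 63°, in the product form 86°. The angle N1-Cu3-C2 moves from 93° in the transition structure to 85° in the product form. One nitrogen of the chelating ligand is held only loosely by copper once this step has ended.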